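Notes for later, one step only: `CC[S:6]C.Fc1cc(F)cc([C:3](=[O:7])[O:2][OH:8])c1>>CC[S@:6](C)=[O:8].Fc1cc(F)cc([C:3]([OH:7])=[O:2])c1`. Seeing these structures, the forecaster pictured the sulfur lone pair attacking O8 along the axis of the O8-O2 bond. It reasoned that this bond should break in concert with H8 moving over to O7. It expected the acid to leave as a neutral molecule from a single cyclic arrangement. The step drawn here, read from left to right, is an oxidation of a sulfide or thiophene at sulfur by a peracid. Partner A is `CC[S:6]C`, which bears S6, and partner B is `[O:7]=[C:3]([O:2][OH:8])c1cc(F)cc(F)c1`, which bears O2, C3, H8, O7 and O8.

What the drawing gives: S6 carries an ethyl and a methyl group. In partner B, C3 stands on a benzene ring with fluorine at both meta positions, O7 is the carbonyl oxygen, O2 links C3 to O8, and O8 carries H8. S6-O8 and H8-O7 form, while O8-H8 and O8-O2 break. On the right of the arrow O8 sits on S6 and the former H8 sits on O7. The acid group also swaps its carbonyl: C3-O7 drops to a single bond and O2-C3 rises to a double bond.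

The forecaster judged the ethyl and methyl groups to be mildly donating, and it concluded that S6 should be a good nucleophile. It reasoned that the two fluorines would withdraw electron density inductively and make O8 more electrophilic. The forecaster concluded that both effects should push the barrier down, and it guessed a single figure for that barrier. The forecaster argued that a strongly exothermic step should have an early transition state. It expected S6-O8 to be still long at that point, well beyond its final length. It expected O8-O2 to be only moderately stretched from its starting length.

Now the calculation, orbitals to begin with. Partner A has the HOMO of partner A at -5.9 eV at B3LYP-D3(BJ)/def2-SVP, and partner B has the LUMO of partner B at -2.3 eV at B3LYP-D3(BJ)/def2-SVP. The other pairing uses the HOMO of partner B at -7.6 eV at B3LYP-D3(BJ)/def2-SVP and the LUMO of partner A at 1.3 eV at B3LYP-D3(BJ)/def2-SVP. The gap from the HOMO of partner B to the LUMO of partner A at B3LYP-D3(BJ)/def2-SVP, 8.9 eV, is larger than the gap from the HOMO of partner A to the LUMO of partner B at B3LYP-D3(BJ)/def2-SVP, 3.6 eV.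

Energies come in here. Unless something else is named, an energy here is an electronic energy at ωB97M-V/def2-TZVP on geometries from B3LYP-D3(BJ)/def2-SVP in the gas phase, and a barrier is counted from the separated molecules. From one side of the arrow to the other the calculation has a reaction energy of -45.8 kcal/mol in electronic energy between the separate, relaxed molecules of the two sides at ωB97M-V/def2-TZVP//B3LYP-D3(BJ)/def2-SVP in the gas phase. Next, what each molecule pays to take its shape at the saddle point. The electronic distortion energy of partner A at B3LYP-D3(BJ)/def2-SVP in the gas phase, 0.6 kcal/mol, is smaller than that of partner B, 21.8 kcal/mol. With the two shapes brought into contact, the calculation has an electronic interaction energy of -20.9 kcal/mol between the two distorted partners at the transition state at B3LYP-D3(BJ)/def2-SVP in the gas phase. And the height of the step? Keeping the structures of the saddle point and of the minima on both sides as B3LYP-D3(BJ)/def2-SVP gave them, the barrier in electronic energy above the separated molecules in the gas phase is 5.2 kcal/mol at PBE0-D3(BJ)/def2-SVP, 11.3 kcal/mol at ωB97X-D/def2-SVP and 12.0 kcal/mol at ωB97M-V/def2-TZVP. The blind forecast of 13.0 kcal/mol for the barrier in electronic energy above the separated molecules at ωB97M-V/def2-TZVP//B3LYP-D3(BJ)/def2-SVP in the gas phase was 1.0 kcal/mol too high, which counts as a hit.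

Back to the structures, with the oxygen-oxygen bond. The optimised path has an O8-O2 distance of 1.42 Å at the reactant end of the path and an O8-O2 distance of 1.78 Å at the transition state. The forecast of 1.85 Å for O8-O2 was 0.07 Å too long, which counts as a hit. The sulfur-oxygen contact is the other length to check, and here the path has an S6-O8 distance of 1.53 Å at the product end of the path and an S6-O8 distance of 2.21 Å at the transition state. The forecast of 2.05 Å for S6-O8 was 0.16 Å too short. The proton's two distances belong in these notes as well: H8-O7 at the transition state, 1.73 Å, is longer than O8-H8, 1.00 Å.

Bond orders are Wiberg bond orders in the IAO basis and charges are IAO charges, at B3LYP-D3(BJ)/def2-SVP. Between the molecules, partner A has given up 0.40 e of charge at the transition state, and partner B has taken up 0.40 e of charge at the transition state. Atom by atom, the sulfur shows S6 with a charge of 0.12 e at the reactant end of the path and S6 with a charge of 0.37 e at the transition state. The transferred oxygen shows O8 with a charge of -0.34 e at the reactant end of the path and O8 with a charge of -0.43 e at the transition state. The oxygen it leaves shows O2 with a charge of -0.18 e at the reactant end of the path and O2 with a charge of -0.33 e at the transition state.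

Around O8 the saddle point carries an S6-O8 bond order of 0.41, an O8-O2 bond order of 0.55 and an O8-H8 bond order of 0.74. The proton's new partner has an H8-O7 bond order of 0.12. In the acid group the structure carries an O2-C3 bond order of 1.28 and a C3-O7 bond order of 1.60. The path runs in one stage. For the sequence, along the path S6-O8 changes before O8-H8, and along the path H8-O7 and O8-H8 change together. How far has each bond come? S6-O8 has covered 33% of the way to its product bond order at the transition state, and O8-O2 has covered 44% of the way to its product bond order. H8-O7 has covered 17% of the way to its product bond order, and O8-H8 has covered -1% of the way to its product bond order. On average the four forming and breaking bonds stand at 23% of their change in bond order. The blind forecast that the transition state would be early holds: the transition state is early.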